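`COC(=O)C[C:8]#[N+:3][S-:6].C[C:9]#[C:1]C(F)(F)F`

A methylene group carrying a methyl ester sits on C8 of the nitrile sulfide, and the alkyne bears a trifluoromethyl group on C1 and a methyl group on C9, as the reaction drawn shows: `COC(=O)C[C:8]#[N+:3][S-:6].C[C:9]#[C:1]C(F)(F)F>>COC(=O)C[c:8]1[n:3][s:6][c:9](C)[c:1]1C(F)(F)F`. The step drawn here, read from left to right, is a 1,3-dipolar cycloaddition of a nitrile sulfide to an alkyne. The nitrile sulfide is an open chain of three atoms, C8, N3 and S6, with C8 joined to N3 by a triple bond and N3 joined to S6 by a single bond. As drawn, N3 carries a formal positive charge and S6 a formal negative charge, and the molecule as a whole is neutral. C8 bears no hydrogen: its one substituent is the methylene carbon, which links it to the carbonyl carbon of the ester. The ester group stands one carbon away from C8 and takes no part in the bond changes. The second molecule has a chain of four carbons, with C1 and C9 joined by a triple bond at its centre, and neither of these two atoms bears hydrogen. Two bonds form between the molecules, and each joins an end of the three-atom chain to an alkyne carbon. C8-C1 forms between the carbon end of the nitrile sulfide and the alkyne carbon bearing the trifluoromethyl group. S6-C9 forms between the sulfur end and the alkyne carbon bearing the methyl group. The triple bonds C8-N3 and C1-C9 each become bonds of a ring. The product is a neutral five-membered ring, an isothiazole, in which C8 now bears the methylene arm with its ester, C1 the trifluoromethyl group and C9 the methyl group, while N3 and S6 bear no substituent. The geometries come from B3LYP-D3(BJ)/def2-SVP; the barriers, electronic energies in the gas phase, count from the separated molecules. -7.9 kcal/mol: by so much this step's barrier moves from B3LYP/def2-SVP, 11.1 kcal/mol, to B3LYP-D3(BJ)/def2-SVP, 3.2 kcal/mol. Among the 298 steps of its class computed alike the median move is -8.1 kcal/mol; between -10.0 kcal/mol and -6.1 kcal/mol lie eight of ten: this step lies inside that span. The barrier at B3LYP/def2-SVP with the class's median added came within 2.0 kcal/mol of the barrier at B3LYP-D3(BJ)/def2-SVP in eight of ten or more of these steps: allow for as much on a next step of the class. This step's own sum, 3.0 kcal/mol, misses its barrier at B3LYP-D3(BJ)/def2-SVP by 0.2 kcal/mol: within the allowance.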